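Let us start with what changes in `C[Si:5]Cl.C[SiH:4](C)C1CCC1>>C[Si@@H:5](Cl)[Si:4](C)(C)C1CCC1`: Si5-Si4 forms, Si5-H4 forms, and Si4-H4 breaks. As drawn, from left to right, this step is an insertion of a silylene into the Si-H bond of a hydrosilane. The silylene in this step bears a chlorine atom on its silicon. Now name the two molecules: partner A is `C[Si:5]Cl`, which bears Si5, and partner B is `C[SiH:4](C)C1CCC1`, which bears Si4 and H4.

What can you read off the drawing? Si5 bears a methyl group and the chlorine atom on the left, two substituents in all. On the right it bears four: the methyl group, the chlorine atom, Si4 and H4. Partner B holds a four-membered carbon ring. Si4 bears that ring, two methyl groups and H4. In the product Si4 keeps the ring and both methyl groups, and Si5 stands where H4 stood. So H4 has to move from one silicon atom to the other. That leaves you with some questions. Where is H4 at the saddle point, closer to Si4 or to Si5? How far along is each bond there? Which partner gives electrons to which? What does it cost to bend each partner into shape?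

Go to the saddle point, which has a single imaginary frequency of 296i cm-1. Of the stretching of the three forming and breaking bonds in the imaginary mode, Si4-H4 makes up 80%. The optimised structure has lengths of 2.44 Å for Si5-Si4 and 1.65 Å for Si5-H4 and 1.78 Å for Si4-H4 at the transition state. Where is H4, then? Si5-H4 at the transition state, 1.65 Å, is shorter than Si4-H4, 1.78 Å. For comparison, take the ends of the path, with Si4-H4 at 1.54 Å at the reactant end of the path and Si5-H4 at 1.49 Å at the product end of the path.

Now for progress along the path, and one definition: by bond order is meant the Wiberg bond order in the IAO basis, by charge the IAO charge, at B3LYP-D3(BJ)/def2-SVP. What about the two bonds to H4? At the transition state, Si5-H4 and Si4-H4 are about equally far along. Over all three bonds, on average the three forming and breaking bonds stand at 56% of their change in bond order at the transition state, and the transition state is central. Does the path pause anywhere? The path has a single stage.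

Which way do the electrons go? Partner B has given up 0.18 e of charge at the transition state, and partner A has taken up 0.18 e of charge at the transition state. Look at the frontier orbitals on the same question: the gap from the HOMO of partner B to the LUMO of partner A at B3LYP-D3(BJ)/def2-SVP, 4.6 eV, is smaller than the gap from the HOMO of partner A to the LUMO of partner B at B3LYP-D3(BJ)/def2-SVP, 7.8 eV.

Before any energy, you need the convention: unless something else is named, an energy here is an electronic energy at ωB97X-D/def2-TZVP on geometries from B3LYP-D3(BJ)/def2-SVP in the gas phase and a barrier is counted from the separated molecules. What does the bending cost? The electronic distortion energy of partner A at B3LYP-D3(BJ)/def2-SVP in the gas phase, 1.6 kcal/mol, is smaller than that of partner B, 24.4 kcal/mol. Against that cost stands an electronic interaction energy of -27.1 kcal/mol between the two distorted partners at the transition state at B3LYP-D3(BJ)/def2-SVP in the gas phase.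

How high is the climb, then? The calculation gives a barrier that comes to -0.6 kcal/mol above the separated molecules, in electronic energy at ωB97X-D/def2-TZVP//B3LYP-D3(BJ)/def2-SVP in the gas phase. The complex offers the second reference, with a barrier that comes to 6.8 kcal/mol above the complex of the two partners, in electronic energy at ωB97X-D/def2-TZVP//B3LYP-D3(BJ)/def2-SVP in the gas phase. Counted from the separated molecules this barrier is negative: the two first bind to a complex 7.4 kcal/mol below them, and the saddle point still lies below where they started. Where does the step end? It ends with a reaction energy of -47.0 kcal/mol between the separate, relaxed molecules of the two sides, in electronic energy at ωB97X-D/def2-TZVP//B3LYP-D3(BJ)/def2-SVP in the gas phase.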